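Groups at the reacting atoms, straight off the drawing `C[C:4]([CH+]/[CH:5]=[CH:9]/F)=[CH2:2]>>C[C+:4]1C=[CH:5][C@@H:9](F)[CH2:2]1`: C9 carries a fluorine and one hydrogen, C2 is a methylene end with two hydrogens and no other substituent, C4, next door to C2, carries a methyl group, and C5 carries one hydrogen. As drawn, from left to right, this step is a 4 pi electrocyclic ring closure of a pentadienyl cation. The reactant is a cation of six carbons: five in an open chain, running C2, C4, an unlabelled carbon, C5, C9, plus the methyl group on C4. The formal positive charge is drawn on the unlabelled carbon, which bears one hydrogen and stands between C4 and C5. On one side of it lies the C2-C4 double bond, on the other the C5-C9 double bond. The fluorine on C9 is drawn trans to the cationic carbon across that second double bond. So the chain ends are C2 and C9: a methylene end and a fluorine-bearing end. Four bonds change, and none breaks as drawn. C2-C9 forms, joining the chain ends. C2-C4 drops to a single bond. C5-C9 drops to a single bond. The bond between C5 and the unlabelled carbon rises to a double bond. The product `C[C+:4]1C=[CH:5][C@@H:9](F)[CH2:2]1` has a five-membered ring, closed by the new C2-C9 bond. C9 is now a stereocentre bearing fluorine and hydrogen, C2 is a ring methylene, C4 bears the methyl group and the formal positive charge, and C5 holds the ring's one double bond, to the formerly cationic unlabelled carbon. Barriers from the reactant at its lowest located minimum, in electronic energy, in the gas phase, on geometries optimised at B3LYP-D3(BJ)/def2-SVP. From B3LYP-D3(BJ)/def2-SVP to ωB97M-V/def2-TZVP this step's barrier goes from 12.6 kcal/mol to 10.0 kcal/mol: by -2.6 kcal/mol. Among the 188 steps of its class computed alike the median move is -2.1 kcal/mol; between -4.1 kcal/mol and -0.4 kcal/mol lie eight of ten: this step lies inside that span. What to allow for on a next step of this class computed alike: 2.0 kcal/mol around the barrier at B3LYP-D3(BJ)/def2-SVP with the class's median added, as in eight of ten or more of these steps. This step's own sum, 10.5 kcal/mol, misses its barrier at ωB97M-V/def2-TZVP by 0.5 kcal/mol: within the allowance; without the median added the miss is 2.6 kcal/mol; this step is one of the 188 steps counted.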